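At one end of `CN1c2ccc(Cl)cc2[C@@](C)([c:8]2cn(C)[cH:5][c:9]2-[c:6]2[c:3]3[cH:10]c(Cl)ccc3[nH][cH:4]2)[CH2:1]1`, molecule A, a methyl group sits on the nitrogen of an indoline whose benzene ring carries a chlorine. The quaternary carbon of that indoline holds a second methyl group and is bonded to C8 of a pyrrole, itself methylated on nitrogen. The neighbouring ring atom, C9, leads through C6 into an indole, whose benzene ring also carries a chlorine and whose nitrogen holds a hydrogen. OrbMol v2 (a neural network potential) supplied both geometries and energies. At one end of `Clc1ccc([C@H:15](n2ccnc2)[c:13]2c[nH][cH:19][c:14]2-[c:12]2[c:11]3[cH:16]cccc3cc[cH:17]2)c(Cl)c1`, molecule B, a dichlorophenyl ring is bonded to a carbon that also holds an imidazole, attached through nitrogen, and the hydrogen H15. That carbon is bonded to C13 of a pyrrole with a hydrogen on its nitrogen, and the neighbouring ring atom, C14, leads through C12 into a naphthalene. Each shows a turn around the bond between two aromatic rings, through the flat form. At the moving part, both drawings set a pyrrole on one side and a fused ring system on the other. The difference lies on the fused side: C6 belongs to the pyrrole ring of the indole, whereas C12 belongs to a benzene ring of the naphthalene. Next to the axis of molecule A, C5 bears a hydrogen, C8 bears a branched alkyl carbon, C4 bears a hydrogen and C3 belongs to a fused ring. Of the four atoms beside the axis of molecule B, C13 bears a branched alkyl carbon, C19 bears a hydrogen, C11 belongs to a fused ring and C17 bears a hydrogen. These molecules differ in more than the groups beside the axis. The turn must carry each pyrrole neighbour past a neighbour on the other ring. In the flat form of molecule A C8 lines up with C4, and C5 with C3. Here H1 belongs to the ring methylene of the indoline, H4 to C4, H5 to C5, and H10 to the benzene ring of the indole, beside C3. The twist of one ring against the other of molecule A is about 85° before the turn, 3° in the transition structure and about 80° after the turn. At the transition state, where C8 of molecule A meets C4, H1···H4 is down to 2.25 Å. Where C5 of molecule A passes C3, the nearest approach is H5···H10 at 1.86 Å. The torsion C8-C9-C6-C3 of molecule A is -177° in the transition state. The angle C8-C9-C6 of molecule A moves from 127° through 131° at the transition state to 128°. C9-C6 of molecule A is 1.47 Å at all three points. The potential mimics ωB97M-V with def2-TZVPD. In the flat form of molecule B C13 lines up with C17, and C19 with C11. Here H15 sits on the carbon bonded to C13, H17 on C17, H19 on C19, and H16 on the outer ring of the naphthalene, beside C11. The angle between the two ring planes of molecule B is about 65° before the turn, 5° at the transition state and about 70° after the turn. Where C13 of molecule B passes C17, the nearest approach is H15···H17 at 1.86 Å. On the edge where C19 of molecule B faces C11, the closest contact at the transition state is H19···H16 at 1.72 Å. At the saddle point the torsion angle C13-C14-C12-C11 of molecule B comes to 171°. At the saddle point the angle C13-C14-C12 of molecule B comes to 127°; it is 125° before the turn and 124° after the turn. C14-C12 of molecule B moves from 1.48 Å through 1.49 Å at the transition state to 1.48 Å. The energies follow the same three points. Gas-phase electronic energy is meant, measured from the starting form. The turns pass over a barrier of 7.3 kcal/mol for molecule A and through a saddle point 13.1 kcal/mol above the start for molecule B. Each barrier comes from one starting conformer only. The second minimum of molecule A sits 1.6 kcal/mol above the first. That minimum faces a return barrier of molecule A of 5.7 kcal/mol. A single way over the top was computed in each molecule, and others may exist. End minus start of molecule B is 0.2 kcal/mol, too little to call one the lower. From molecule A to molecule B the barrier goes up by 5.8 kcal/mol.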